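Let us start with what the forecaster could see, and what not. It had the two drawn structures, the list of bonds that change, and the method to be used. It had no energy, no length and no bond order from the calculation. You are in the same position for the next few minutes, so look at the reactant with me: `O=[C:5]1[C@@H]2C[C@@H]2[O:7][CH2:9]1`. A five-membered ring holds a ketone carbon C5, a methylene carbon C9 and an ether oxygen O7, and it shares one edge with a cyclopropane. Now the product: `O=[CH:5][C@@H]1C[C@@H]1[O+:7]=[CH-:9]`. The five-membered ring is gone and the cyclopropane is still there.

Which bonds must change? C5-C9 breaks, and that opens the ring. C9-H9 breaks as well. C5-H9 forms, so C5 ends as an aldehyde carbon. C9 keeps one hydrogen and its link to O7, and the drawing gives it a formal negative charge next to a formally positive oxygen. The atoms C5, C9 and H9 make up a three-membered ring at the saddle point, with O7 standing outside it.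

How did the forecaster get from there to numbers? The forecaster pictured the step as a hydrogen sliding across a breaking carbon-carbon bond, the reverse of a carbene inserting into a bond between carbon and hydrogen. It reasoned that such insertions should run with almost no barrier and release a great deal of energy. The forecaster concluded that the reverse would be strongly uphill, and that its barrier would sit close to the reaction energy. It thought that the oxygen lone pair would help the divalent carbon only in part, and that the new aldehyde would give back little. The forecaster assumed that the cyclopropane would stay a bystander and would buy no relief. For the geometry, the forecaster argued that so uphill a step should have a saddle point looking like the product. It expected H9 to sit mostly on C5 while still interacting with C9. The new bond to C5 should then be only somewhat stretched beyond its final length, and the old bond to C9 should be clearly elongated yet still within reach.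

Now the calculation, beginning with geometry. Where does H9 sit? The optimised saddle point has C5-H9 measuring 1.15 Å at the transition state, and the same bond ends as C5-H9 measuring 1.11 Å at the product end of the path. The blind forecast of 1.30 Å for C5-H9 at the transition state came out 0.15 Å too long, which counts as a hit. And the bond that H9 leaves? It starts as C9-H9 measuring 1.11 Å at the reactant end of the path, and the saddle point shows C9-H9 measuring 2.06 Å at the transition state. On this distance, the forecast of 1.45 Å for C9-H9 came out 0.61 Å too short.

What about the ring bond itself? In the optimised structures you find C5-C9 measuring 1.54 Å at the reactant end of the path and then C5-C9 measuring 1.97 Å at the transition state.

Lengths are one measure, bond orders another. A word on conventions here: the bond orders are of Wiberg's kind, in the IAO basis and the charges are IAO charges, at B3LYP-D3(BJ)/def2-SVP. For the hydrogen's new bond, C5-H9 has made 90% of its change in bond order at the transition state; for its old one, C9-H9 has made 91% of its change in bond order. For the carbon-carbon bond, C5-C9 has made 54% of its change in bond order. As for the sequence, along the path C5-H9 changes before C5-C9, and along the path C5-C9 lags behind C9-H9. The motion across the top has a single imaginary frequency of 396i cm-1; within it, C5-C9 makes up 57% of the stretching of the three forming and breaking bonds in the imaginary mode, and C9-H9 makes up 42% of the stretching of the three forming and breaking bonds in the imaginary mode. Outside the three-membered ring, the link to oxygen shows a C9-O7 bond order of 1.48 at the transition state.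

How far along is the whole set? Averaged, the three forming and breaking bonds have made 79% of their change in bond order on average. Regarding the position of the saddle point, the blind forecast that the transition state would be late holds: this is a late transition state.

That leaves the height. Before any energy, the convention: energies are given in electronic energy at M06-2X/def2-TZVP//B3LYP-D3(BJ)/def2-SVP in the gas phase, unless something else is named, and a barrier is counted from the minimum at the reactant end of the path. The two ends of the path are separated by a 69.3 kcal/mol reaction energy in electronic energy between the minima at the two ends of the path at M06-2X/def2-TZVP//B3LYP-D3(BJ)/def2-SVP in the gas phase. The climb to the saddle point comes out as a barrier in electronic energy above the minimum at the reactant end of the path at M06-2X/def2-TZVP//B3LYP-D3(BJ)/def2-SVP in the gas phase that comes to 78.2 kcal/mol. At this level, the gap between the barrier and the reaction energy is wider than the forecaster expected. The blind forecast of 78.0 kcal/mol for the barrier in electronic energy above the minimum at the reactant end of the path at M06-2X/def2-TZVP//B3LYP-D3(BJ)/def2-SVP in the gas phase came out 0.2 kcal/mol too low, which counts as a hit.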